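The question is which bonds change in the step `COC(=O)OC(C)(C)[C:6]#[CH:4].C1CO[BH:2]O1>>COC(=O)OC(C)(C)/[CH:6]=[CH:4]/[B:2]1OCCO1`, and where this step stands in its class.

The alkyne `COC(=O)OC(C)(C)[C:6]#[CH:4]` has its triple bond between C4 and C6. C4 is the terminal carbon and carries one hydrogen. C6 carries a carbon that bears two methyl groups and one oxygen, and that oxygen belongs to a methyl carbonate group. The other reactant, `B1OCCO1`, has a five-membered ring in which two oxygens flank the boron and two methylene groups link the oxygens. In the labelled drawing `C1CO[BH:2]O1`, B2 carries H2 and the two ring oxygens. As drawn, from left to right, this step is a hydroboration of an alkyne by a free monomeric borane, boron and hydrogen adding to one side over four centres.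

The two reactants become one molecule on the product side, `COC(=O)OC(C)(C)/[CH:6]=[CH:4]/[B:2]1OCCO1`. C4-B2 forms, a new bond from the terminal carbon to boron. C6-H2 forms as well, and H2 passes from B2 to C6. B2-H2 breaks. C4-C6 is drawn as a triple bond in the alkyne and as a double bond in the product. In the product, C4 carries B2 and its own hydrogen, while C6 carries the former H2 and the carbon with the two methyl groups. Each of these two alkene carbons has three neighbours on the product side, against two in the alkyne. As drawn, B2 and H2 stand on the same side of C4-C6, and the carbon with the two methyl groups stands across from B2.

The two levels differ in how the energy is computed, not in the structures: the geometries are those of B3LYP-D3(BJ)/def2-SVP; each reaction energy is taken between the separate, relaxed molecules of the two sides; the energies are electronic, in the gas phase. This step's reaction energy is -55.4 kcal/mol at B3LYP-D3(BJ)/def2-SVP and -50.6 kcal/mol at B3LYP-D3(BJ)/def2-TZVP: a shift of +4.8 kcal/mol. In this class, with 155 steps counted, the median shift is +4.6 kcal/mol and eight of ten fall between +4.1 kcal/mol and +5.4 kcal/mol; this step is among those counted and lies inside that span. For a further step in this class, the reaction energy at B3LYP-D3(BJ)/def2-TZVP is estimated as the one at B3LYP-D3(BJ)/def2-SVP plus 4.6 kcal/mol; 0.8 kcal/mol is the margin (how far that span reaches from its median); such a margin covers the move from one level to the other and says nothing of the error left at the second. Applied to this step, the rule turns -55.4 kcal/mol into -50.8 kcal/mol (plus 4.6 kcal/mol), against -50.6 kcal/mol at B3LYP-D3(BJ)/def2-TZVP, 0.2 kcal/mol away, inside the margin; without the median shift the two values lie 4.8 kcal/mol apart.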